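Both reactions join a diene to the ketone `C=CC(=O)[CH:8]=[CH2:7]`, which carries two vinyl arms. The diene is `[CH2:2]=[CH:3]/[CH:1]=[CH:6]/F` in the fluoro member and `[CH2:2]=[CH:3]/[CH:1]=[CH:6]/OC` in the methoxy member. The two reactions differ in the group on C6 alone. C6 is one terminus of the diene, and C2 is the other. Of the ketone, only one vinyl arm reacts: C8 stands next to the carbonyl carbon, and C7 is the end of that arm. C6-C7 forms at one end of the diene, C2-C8 forms at the other, the double bonds C2-C3, C1-C6 and C7-C8 drop to single bonds, and C3-C1 rises to a double bond, so a six-membered ring closes. The varied group therefore sits directly on an atom that gains a bond.

From the structures alone, the forecaster reasoned that the group on C6 would act through the diene's highest occupied orbital, which should move toward the lowest unoccupied orbital of the ketone. The forecaster reasoned that the methoxy oxygen would push a lone pair into the diene and narrow that orbital gap. The forecaster judged that fluorine would offer a lone pair too, but that its inductive withdrawal would largely cancel the effect. The forecaster expected the methoxy member to have the lower barrier, and it guessed the size of the gap.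

Barriers are counted from the separated molecules; unless something else is named they are given in electronic energy, in the gas phase, at ωB97M-V/def2-TZVP//B3LYP-D3(BJ)/def2-SVP. On the ranking of the two members, the blind forecast that the methoxy member would have the lower barrier does not hold: the barrier in electronic energy above the separated molecules at ωB97M-V/def2-TZVP//B3LYP-D3(BJ)/def2-SVP in the gas phase for the fluoro member, 15.0 kcal/mol, is lower than that for the methoxy member, 16.5 kcal/mol. In the calculation, the barrier in electronic energy above the separated molecules at ωB97M-V/def2-TZVP//B3LYP-D3(BJ)/def2-SVP in the gas phase of the fluoro member lies 1.5 kcal/mol below that of the methoxy member. As for the size of that separation, the blind forecast of 4.0 kcal/mol for the gap by which the methoxy member would lie below the other, both barriers taken in electronic energy above the separated molecules at ωB97M-V/def2-TZVP//B3LYP-D3(BJ)/def2-SVP in the gas phase, came out 5.5 kcal/mol too large.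

Next come the two transition states, each endo, with its reacting atoms in a ring of six atoms and the ketone's carbonyl s-cis to the reacting C7-C8 double bond. The varied group stands on C6. The bond to ask about next is C6-C7. By bond order is meant the Wiberg bond order in the IAO basis, at B3LYP-D3(BJ)/def2-SVP. The two members are about the same in the C6-C7 distance and the share of its change in bond order that C6-C7 has made, all at the transition state.

Attention then moves to C2-C8, the bond at the other terminus of the diene. C2-C8 at the transition state of the methoxy member, 2.32 Å, is shorter than that bond at the transition state of the fluoro member, 2.48 Å. In terms of bond order, the share of its change in bond order that C2-C8 has made at the transition state of the fluoro member, 25%, is smaller than that at the transition state of the methoxy member, 31%. Each member's two forming bonds can also be set side by side. In the fluoro member, C6-C7 at the transition state of the fluoro member, 2.08 Å, is shorter than C2-C8, 2.48 Å, and C6-C7 is further along than C2-C8 at the transition state of the fluoro member. In the methoxy member, C6-C7 at the transition state of the methoxy member, 2.09 Å, is shorter than C2-C8, 2.32 Å. As for the position on the path, the transition state is early in both members.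

Each step ends in a six-membered ring, with C3-C1 a double bond and the group still on C6. The reaction energy in electronic energy between the separate, relaxed molecules of the two sides at ωB97M-V/def2-TZVP//B3LYP-D3(BJ)/def2-SVP in the gas phase for the methoxy member, -41.6 kcal/mol, is higher than that for the fluoro member, -47.7 kcal/mol.

Does the C2-C8 distance at the transition state go along with the barrier here?

In this pair the lower barrier in electronic energy above the separated molecules at ωB97M-V/def2-TZVP//B3LYP-D3(BJ)/def2-SVP in the gas phase goes with the longer C2-C8 distance at the transition state.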